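`CCOC(=O)[C@H:5]1[CH:7]=[N:3][CH2:6]1>>CCOC(=O)/[CH:5]=[CH:7]\[N:3]=[CH2:6]`

`C1CC1[C@H:5]1[CH:7]=[N:3][CH2:6]1>>C1CC1/[CH:5]=[CH:7]\[N:3]=[CH2:6]`

As drawn, from left to right, either reaction is a four-electron ring opening of a 1-azetine.

The ring stays the same in both reactions: each reactant is a four-membered ring of three carbons and one nitrogen, with one carbon-nitrogen double bond. Around the ring, C5 is bonded to C6 and C7, C7 is double-bonded to N3, and N3 is bonded to C6, a methylene carbon. In both reactions C5-C6 breaks and the ring opens. In the same step, C5-C7 rises to a double bond, N3-C6 rises to a double bond, and C7-N3 drops to a single bond. The one group that differs sits on C5, an atom that loses a bond: the ethoxycarbonyl member carries an ethyl ester group there, joined through its carbonyl carbon, and the cyclopropyl member carries a cyclopropyl ring. Each product is an open chain running C6, N3, C7, C5, with a methylene end at C6 and its member's group on C5, and with that group and N3 on the same side of the C5-C7 double bond.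

No structure is optimised anew for either level: the geometries are those of B3LYP-D3(BJ)/def2-SVP; the two barriers have one kind of zero: the reactant at its lowest located minimum; the barriers are told in electronic energy, in the gas phase; no lower barrier is named where the two lie within 1.0 kcal/mol.

For the ethoxycarbonyl member the barrier at B3LYP-D3(BJ)/def2-SVP is 31.6 kcal/mol, for the cyclopropyl member it is 37.1 kcal/mol, a gap of 5.5 kcal/mol with the ethoxycarbonyl member as the lower.

At B3LYP-D3(BJ)/def2-TZVP the barrier is 30.8 kcal/mol for the ethoxycarbonyl member and 36.0 kcal/mol for the cyclopropyl member, a gap of 5.2 kcal/mol with the ethoxycarbonyl member as the lower.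

From B3LYP-D3(BJ)/def2-SVP to B3LYP-D3(BJ)/def2-TZVP the ethoxycarbonyl member's barrier moves by -0.8 kcal/mol and the cyclopropyl member's by -1.1 kcal/mol; the cyclopropyl member's barrier less the ethoxycarbonyl member's makes a gap of +5.5 kcal/mol before the change and of +5.2 kcal/mol after, a move of 0.3 kcal/mol.

For the 399 pairs counted in this class, which 336 reactions make up, a single barrier moves by a median of 1.3 kcal/mol, the gap of a pair by a median of 0.3 kcal/mol, signs left aside; eight of ten gaps keep within 1.0 kcal/mol; where the gap is called at B3LYP-D3(BJ)/def2-SVP, in 266 pairs, the order holds at B3LYP-D3(BJ)/def2-TZVP in 243, turns in none and is too close to call in 23; the count holds this pair too.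

Should a further pair of this class come up, the gap at B3LYP-D3(BJ)/def2-SVP carries over to B3LYP-D3(BJ)/def2-TZVP as it is, within 1.0 kcal/mol in eight cases of ten; a barrier by itself moves by 1.3 kcal/mol in the median, at least twice as far as a gap (0.3 kcal/mol); the 1.0 kcal/mol comes from the spread of the gaps' moves and holds nothing of the error of either level.

With 0.3 kcal/mol, the move of this pair's gap lies within the 1.0 kcal/mol that eight of ten keep; and the order stands: the lower barrier is the ethoxycarbonyl member's at B3LYP-D3(BJ)/def2-SVP and at B3LYP-D3(BJ)/def2-TZVP.

How often such an estimate holds was counted on some computed cases of the class; for further cases it may hold less often.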